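`C[N+:7](=[CH2:9])[N-:6]C(=O)C(F)(F)F.CO/[CH:2]=[CH:3]/C>>CO[C@H:2]1[CH2:9][N:7](C)[N:6](C(=O)C(F)(F)F)[C@@H:3]1C`

`C[N+:7](=[CH2:9])[N-:6]C(=O)C(F)(F)F.CC/[CH:2]=[CH:3]/C>>CC[C@H:2]1[CH2:9][N:7](C)[N:6](C(=O)C(F)(F)F)[C@@H:3]1C`

The two reactions drawn here belong to one class: read from left to right, each is a 1,3-dipolar cycloaddition of an azomethine imine to an alkene.

What stays the same in both reactions is the azomethine imine, a chain of three atoms: C9, N7 and N6. C9 is a methylene end joined by a double bond to N7, which carries a methyl group and a formal positive charge. N6 carries the formal negative charge and a trifluoroacetyl group, attached through its carbonyl carbon. The alkene is also built alike in its reacting part: C2 and C3 are joined by a double bond, drawn trans, each holds one hydrogen, and C3 bears a methyl group. In both reactions C9-C2 forms and N6-C3 forms, so two new bonds join the partners. No bond breaks outright. C9-N7 drops to a single bond and C2-C3 drops to a single bond.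

The one group that changes stands on C2. The methoxy member has a methoxy group there, attached through its oxygen; the ethyl member has an ethyl group there, attached through its carbon. C2 is itself an atom that takes a new bond, so the changed group stands directly on a reacting atom.

Each product is a pyrazolidine, a saturated five-membered ring with two neighbouring nitrogens. Read round from N7, the ring runs N6, C3, C2, C9 and back to N7. It keeps the methyl group on N7, the trifluoroacetyl group on N6, the methyl group on C3 and the varied group on C2.

A gap is called only where it is larger than 1.0 kcal/mol; each structure is the one optimised at B3LYP-D3(BJ)/def2-SVP, whatever the level of its energy; the barriers are given in electronic energy, in the gas phase; either member's barrier starts from the separated molecules.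

At M06-2X/def2-TZVP the calculation gives 15.5 kcal/mol for the methoxy member and 11.8 kcal/mol for the ethyl member; the ethyl member's is the lower by 3.7 kcal/mol.

At ωB97M-V/def2-TZVP, the methoxy member has a barrier of 14.3 kcal/mol and the ethyl member one of 11.0 kcal/mol: the two lie 3.3 kcal/mol apart, and the ethyl member has the lower barrier.

Set against M06-2X/def2-TZVP, ωB97M-V/def2-TZVP moves the methoxy member's barrier by -1.2 kcal/mol and the ethyl member's by -0.8 kcal/mol; the ethyl member's barrier less the methoxy member's makes a gap of -3.7 kcal/mol before the change and of -3.3 kcal/mol after, a move of 0.4 kcal/mol.

Across 242 counted pairs of 267 reactions in this class, 0.7 kcal/mol is the median size of a barrier's move and 0.2 kcal/mol that of a gap's; eight of ten gaps move by 0.4 kcal/mol or less; taken over the 189 pairs whose gap is called at M06-2X/def2-TZVP: the same order at ωB97M-V/def2-TZVP in 182, the other order in none, too close to call in 7; this pair is among those counted.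

Turning to a further pair of the class, the gap at M06-2X/def2-TZVP carries over to ωB97M-V/def2-TZVP as it is, within 0.4 kcal/mol in eight cases of ten; against a gap's 0.2 kcal/mol, a barrier's own median move is 0.7 kcal/mol: twice as much or more; these numbers are on the change of level alone, not on how true either level is.

This pair's gap moves by 0.4 kcal/mol, within the allowance of 0.4 kcal/mol; the order of the two holds, with the ethyl member the lower at M06-2X/def2-TZVP as at ωB97M-V/def2-TZVP.

How often such an estimate holds was counted on some computed cases of the class; for further cases it may hold less often.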